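Start with molecule A, `[cH:6]1cn[c:3]([CH3:4])[n:8]1-[c:7]1[cH:1]cc(c[c:5]1C)C(c1c(CC)[nH]c(n1)O)=O`. Begin at the ethyl group and step onto the imidazole ring it sits on, a ring that also carries a hydroxyl group on the carbon between its nitrogens. The neighbouring ring carbon holds a ketone, and the ketone carbon leads straight into a benzene ring. Walk round that benzene ring to C7, which is bonded to N8 of a further imidazole ring; N8-C7 is the link that lets the end ring spin. Energies and geometries were obtained with OrbMol v2, a neural network potential. Next to the axis of molecule A, C6 bears a hydrogen, C3 bears a methyl group, C1 bears a hydrogen and C5 bears a methyl group. In the flat form of molecule A C3 lines up with C1, and C6 with C5. The twist of one ring against the other of molecule A moves from about 90° through 0° at the saddle to about 85°. Where C3 of molecule A passes C1, the nearest approach is H4···H1 at 1.98 Å.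

Next comes molecule B, `C1N(C)CCN(C1)c1ccc(nc1)Nc1[c:14]([c:11]([cH:15][nH]c1=O)-[c:10]1[cH:16]ccc(Nc2ncnc3ccccc32)[c:12]1[CH3:9])C`. Here the walk begins at the methyl group on a piperazine nitrogen. The far nitrogen of that piperazine sits on a pyridine ring, and an amine link runs from the pyridine to a pyridone ring, landing on the carbon beside the carbonyl. Round the pyridone we reach C11, bonded to C10 of a benzene ring, and C10-C11 is the moving part. Beyond it, the benzene ring reaches out through another amine link to a quinazoline. Of the four atoms beside the axis of molecule B, C14 bears a methyl group, C15 bears a hydrogen, C12 bears a methyl group and C16 bears a hydrogen. Going through the plane brings C12 of molecule B past C15 and C16 past C14. The angle between the two ring planes of molecule B is about 80° at the start, 2° at the saddle point and about 80° at the end. On the edge where C12 of molecule B faces C15, the closest contact at the transition state is H9···H15 at 1.93 Å.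

Last is molecule C, `c1(ccccc1)-c1[cH:19][c:17]([c:22]([CH3:18])s1)-[c:20]1[cH:23]c(C(N)=O)n[n:24]1C`. Begin at the primary amide, which sits on a pyrazole ring. Follow the ring along to C20, the carbon next to N24, and cross the C17-C20 bond into a thiophene ring, whose far side holds a phenyl group. Of the four atoms beside the axis of molecule C, C22 bears a methyl group, C19 bears a hydrogen, N24 bears a methyl group and C23 bears a hydrogen. Going through the plane brings C22 of molecule C past C23 and C19 past N24. The twist about C17-C20 of molecule C is about 50° at the start, 1° in the transition structure and about 50° at the end. At the saddle point, where C22 of molecule C meets C23, H18···H23 is down to 2.19 Å.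

Each shows a turn around the bond that joins two aromatic rings, through the flat form. How do the barriers rank? Counting starts at the first minimum, in gas-phase electronic energy. The calculation yields a 12.2 kcal/mol barrier for molecule A and a climb of 17.5 kcal/mol to the saddle point for molecule B. It also gives a climb of 3.7 kcal/mol to the saddle point for molecule C. Each barrier comes from one starting conformer only. The end of molecule A lies at 0.0 kcal/mol against the start, which counts as level. The end of molecule B lies at 0.2 kcal/mol against the start, which counts as level. The barriers rise in the order molecule C, molecule A, molecule B. Molecule A turns on a carbon-nitrogen bond, whereas molecules B and C turn on a carbon-carbon bond. These are different molecules, so a gap in barrier need not come from the axis alone. The ring pairs differ as well: imidazole with benzene, pyridone with benzene, pyrazole with thiophene. Each molecule has one located transition state here, and more may exist. The end minus the start of molecule C is 0.0 kcal/mol, too little to call one the lower. The potential mimics ωB97M-V with def2-TZVPD.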